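Question: for the ring closure `C[C:7](C)=[N:6]/[CH:2]=[C:9](\C)N>>C[C:7]1(C)[N:6]=[CH:2][C:9]1(C)N`, what did a forecast made from the structures alone expect of the transition state, and how does each expectation stand against the calculation?

The forecaster could see the two drawn structures, the list of bonds that change, and the method and medium asked about. It could see no energy, no distance and no bond order. The open chain `C[C:7](C)=[N:6]/[CH:2]=[C:9](\C)N` runs from C7 through N6 and C2 to C9. C7 carries two methyl groups. C9 carries a methyl group and an amino group. In the product `C[C:7]1(C)[N:6]=[CH:2][C:9]1(C)N` the two chain ends are joined, so a ring of four atoms closes. C9-C7 forms. C9-C2 drops to a single bond, C2-N6 rises to a double bond, and C7-N6 drops to a single bond.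

The forecaster reasoned that this is a thermal pericyclic closure of a four-electron chain, with both ends twisting as they meet. It reasoned that a four-membered ring holding an imine should lie above the open chain in energy. The forecaster concluded that the saddle point should therefore sit on the product side, with the new bond already developed. The forecaster thought that four substituents on the two chain ends would add to the barrier as the ends approach, while it thought that the paired substituents would also help bring the ends near each other. It reasoned that the amino group would push electron density along the chain toward C7 and so would stabilise the open form. From all this the forecaster expected a barrier typical of a conjugated diene closing to a small ring. It expected a C9-C7 separation at the saddle point inside van der Waals contact yet longer than a finished single bond.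

Now the calculation, geometry before energy. The four reacting atoms form the ring at the saddle point, and along the path the bonds change in one stage. The calculation gives a C9-C7 distance of 2.19 Å at the transition state, to be set beside a C9-C7 distance of 1.61 Å at the product end of the path. For the electronic description, by bond order is meant the Wiberg bond order in the IAO basis, by charge the IAO charge, at B3LYP-D3(BJ)/def2-SVP. The saddle point shows C9-C7 with a bond order of 0.43 at the transition state, and C9-C7 has covered 44% of the way to its product bond order. Around the ring the calculation finds C9-C2 with a bond order of 1.21, C2-N6 with a bond order of 1.62 and C7-N6 with a bond order of 1.27. On the chain ends it gives a charge of 0.18 e on C7 at the reactant end of the path and a charge of 0.09 e on C9. At the saddle point it gives a charge of 0.11 e on C7 at the transition state and a charge of 0.08 e on C9.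

The question now needs energies, and what follows is electronic energy at ωB97M-V/def2-TZVP on geometries from B3LYP-D3(BJ)/def2-SVP in the gas phase wherever nothing else is named, with each barrier counted from the minimum at the reactant end of the path. The calculation gives a barrier of 39.6 kcal/mol in electronic energy above the minimum at the reactant end of the path at ωB97M-V/def2-TZVP//B3LYP-D3(BJ)/def2-SVP in the gas phase. For the whole step it gives a reaction energy of 8.5 kcal/mol in electronic energy between the minima at the two ends of the path at ωB97M-V/def2-TZVP//B3LYP-D3(BJ)/def2-SVP in the gas phase.

The verdicts go item by item. On the height of the climb, the blind forecast of 38.0 kcal/mol for the barrier in electronic energy above the minimum at the reactant end of the path at ωB97M-V/def2-TZVP//B3LYP-D3(BJ)/def2-SVP in the gas phase came out 1.6 kcal/mol too low, which counts as a hit. On the length of the new bond, the blind forecast of 2.15 Å for C9-C7 at the transition state came out 0.04 Å too short, which counts as a hit. On where the saddle point lies along the path, the blind forecast that the transition state would be late does not hold: the saddle point is central.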